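In `CS[C:6](=[S:7])[O:4][c:1]1ccc(OC(C)=O)cc1>>CS[C:6]([S:7][c:1]1ccc(OC(C)=O)cc1)=[O:4]`, the bonds that have to be made and broken are C1-S7, which forms, and C1-O4, which breaks. C1 is the ring carbon that carries O4 on the left of the arrow and S7 on the right. Around C6 the drawing changes as well: O4-C6 rises to a double bond and C6-S7 drops to a single bond. The methylsulfanyl group stays on C6 on both sides, and the acetoxy group stays on the ring carbon opposite C1. As drawn, from left to right, this step is a 1,3 shift of an aryl group from oxygen to sulfur in O-aryl thiono compounds.

Two questions are open at this point. How high is the saddle point between the two minima? And when one figure is quoted for that height, what does the figure depend on? The same saddle point can be quoted as several numbers, all of them correct, and a review has to say which one it means. Unless something else is named, barriers are counted from the reactant at its lowest located minimum and given in electronic energy, in the gas phase, at ωB97M-V/def2-TZVP//B3LYP-D3(BJ)/def2-SVP. For the passage of the aryl group from O4 to S7, the calculation gives a barrier of 42.6 kcal/mol at ωB97M-V/def2-TZVP//B3LYP-D3(BJ)/def2-SVP in the gas phase, in electronic energy, above the reactant at its lowest located minimum.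

What becomes of that figure when the structures stay as they are and only the method used for the energy changes? For this step, one set of structures, the saddle point and the minima on both sides as optimised at B3LYP-D3(BJ)/def2-SVP, gives a barrier in electronic energy above the reactant at its lowest located minimum in the gas phase of 41.0 kcal/mol at B3LYP-D3(BJ)/def2-SVP, 44.5 kcal/mol at M06-2X/6-311+G(d,p), 42.7 kcal/mol at ωB97X-D/6-311+G(d,p) and 42.6 kcal/mol at ωB97M-V/def2-TZVP. How far does each value stand from the one belonging to the method that produced the structures? With B3LYP-D3(BJ)/def2-SVP as the reference, M06-2X/6-311+G(d,p)//B3LYP-D3(BJ)/def2-SVP gives a barrier, counted from the reactant at its lowest located minimum, that is 3.5 kcal/mol higher, in electronic energy in the gas phase. Likewise, with B3LYP-D3(BJ)/def2-SVP as the reference, ωB97X-D/6-311+G(d,p)//B3LYP-D3(BJ)/def2-SVP gives a barrier, counted from the reactant at its lowest located minimum, that is 1.7 kcal/mol higher, in electronic energy in the gas phase. The comparison records what the same structures yield, and the discussion stops at that.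

The last variation concerns the surroundings of the molecule. What becomes of the barrier once a solvent is modelled around the molecule? At B3LYP-D3(BJ)/def2-SVP, in electronic energy, a conductor-like polarizable continuum model of acetonitrile in place of the gas phase moves the barrier, counted from the reactant at its lowest located minimum, by 1.0 kcal/mol: the two values count as about the same. In a further model, at B3LYP-D3(BJ)/def2-SVP, in electronic energy, a conductor-like polarizable continuum model of toluene in place of the gas phase moves the barrier, counted from the reactant at its lowest located minimum, by 0.5 kcal/mol: the two values count as about the same. With a second continuum treatment of that solvent, at B3LYP-D3(BJ)/def2-SVP, in electronic energy, the SMD (solvation model based on density) continuum model of toluene in place of the gas phase moves the barrier, counted from the reactant at its lowest located minimum, by 0.5 kcal/mol: the two values count as about the same.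

Where does the path lead? It leads to the minimum `CS[C:6](=[O:4])[S:7][c:1]1ccc(OC(C)=O)cc1`, in which S7 is bonded to C1 and O4 is doubly bonded to C6. The path shows a reaction energy of -13.6 kcal/mol at B3LYP-D3(BJ)/def2-SVP in the gas phase, in electronic energy, between the minima at the two ends of the path. The step has a reaction energy of -15.3 kcal/mol at ωB97M-V/def2-TZVP//B3LYP-D3(BJ)/def2-SVP in the gas phase, in electronic energy, between the minima at the two ends of the path.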